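Start with me at the reactant end of the path, where every bond still stands as drawn. Here is the reaction: `O=C1CC[N+:6](=[CH2:4])[N-:3]1.FC(F)[C:8]#[CH:2]>>O=C1CC[N:6]2[CH2:4][C:8](C(F)F)=[CH:2][N:3]12`. Take the left side apart, one partner at a time. The partner `[CH2:4]=[N+:6]1CCC(=O)[N-:3]1` is a five-membered ring holding a carbonyl group, two methylene groups and two nitrogen atoms joined to each other. N6 carries the positive formal charge and a double bond out of the ring to the methylene carbon C4. Its neighbour N3 carries the negative formal charge and is bonded to the carbonyl carbon. The other partner, `[CH:2]#[C:8]C(F)F`, is a small alkyne: C2 carries one hydrogen, and C8 carries the difluoromethyl group.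

The step drawn here, read from left to right, is a 1,3-dipolar cycloaddition of an azomethine imine to an alkyne.

Now compare the two sides, atom by atom. C4 has gained a bond to C8, and N3 has gained a bond to C2, so the two new bonds are C4-C8 and N3-C2. C4-N6 drops to a single bond, and C8-C2, drawn triple on the left, stands double on the right. The difluoromethyl group stays on C8, and the carbonyl group stays beside N3. The product, `O=C1CCN2CC(C(F)F)=CN12`, holds two fused five-membered rings.

Let us fix the terms of the walk. Here the level is B3LYP-D3(BJ)/def2-SVP in the gas phase, energies are told in electronic energy and a barrier is measured from the complex of the two partners, save where something else is named. Bond orders are Wiberg bond orders in the IAO basis. Keep one statement in mind as we go. Along the path the bonds change in one stage.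

Now keep your eye on two pairs of atoms, C4 with C8 and N3 with C2. Once 25% of the stretch of the path in which the bonds change lies behind, the electronic energy at B3LYP-D3(BJ)/def2-SVP in the gas phase has come to 9.1 kcal/mol above the complex of the two partners; C4-C8 measures 2.38 Å (bond order 0.18), N3-C2 measures 2.33 Å (0.18).

Where does the transition state lie? The transition state lies at 37% of the stretch of the path in which the bonds change. How far have the two forming bonds come there? At the transition state the two forming bonds stand, on average, at 27% of their change in bond order; under 40% counts as early and over 60% as late, so it is early; the per cent of the stretch measures something else, the place on the way. And how high is that saddle point? The calculation gives a 10.4 kcal/mol barrier at B3LYP-D3(BJ)/def2-SVP in the gas phase, in electronic energy, above the complex of the two partners. Beside it stands a 12.3 kcal/mol barrier at ωB97M-V/def2-TZVP//B3LYP-D3(BJ)/def2-SVP in the gas phase, in electronic energy, above the complex of the two partners.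

Now walk on towards the right side of the reaction, and stay with C4-C8 and N3-C2. Once 99% of the stretch of the path in which the bonds change lies behind, the electronic energy at B3LYP-D3(BJ)/def2-SVP in the gas phase has come to 41.5 kcal/mol below the complex of the two partners; C4-C8 measures 1.53 Å (bond order 0.97), N3-C2 measures 1.48 Å (1.03). At 99% of that stretch the path is not yet at its end: the energy there lies 14.9 kcal/mol above the minimum at the product end of the path. Across the whole step the calculation arrives at a -56.4 kcal/mol reaction energy at B3LYP-D3(BJ)/def2-SVP in the gas phase, in electronic energy, between the minima at the two ends of the path.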